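Which groups sit on or next to the reacting atoms in `[CH3:8][OH:9].C/[N:5]=[CH:3]/c1ccc(Cl)cc1>>[CH2:8]=[O:9].C[NH:5][CH2:3]c1ccc(Cl)cc1`? C3, the imine carbon, bears a phenyl ring with a chlorine atom para to C3, and one hydrogen of its own. N5, the imine nitrogen, bears a methyl group and no hydrogen. C8, the alcohol carbon, bears three hydrogens, H8 among them, and O9 is its one other neighbour. O9 bears H9 beside C8.

As drawn, from left to right, this step is an uncatalysed transfer of two hydrogens from an alcohol to an imine.

Which molecule holds what? The alcohol `[CH3:8][OH:9]` holds both hydrogens that move: H8 on carbon and H9 on oxygen. The imine `C/[N:5]=[CH:3]/c1ccc(Cl)cc1` holds the two atoms that take them up, C3 and N5, joined by a double bond.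

Which bonds form and which break? Two bonds form: H8-C3 and H9-N5. Two bonds break: H8-C8 and O9-H9. H8 passes from carbon to carbon, and H9 passes from oxygen to nitrogen.

What happens between the heavy atoms? C8-O9 rises to a double bond. C3-N5 drops to a single bond. C8 and O9 stay joined, C3 and N5 stay joined, and no bond forms between a heavy atom of the alcohol and a heavy atom of the imine.

What stands on the right of the arrow? The alcohol leaves as formaldehyde `[CH2:8]=[O:9]`: C8 now carries two hydrogens and a double bond to O9, and O9 carries no hydrogen. The imine leaves as the secondary amine `C[NH:5][CH2:3]c1ccc(Cl)cc1`: C3 now carries the former H8 beside its own hydrogen, and the chlorine-bearing ring stays in place. N5 now carries the former H9, the methyl group and C3.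

Which atoms take part in the change? Six do: H8, H9, C3, N5, C8 and O9. The methyl group on N5, the ring with its chlorine on C3, the hydrogen already on C3 and the two remaining hydrogens on C8 keep their bonds as drawn.

Counted from the complex of the two partners, the energies are electronic, at B3LYP-D3(BJ)/def2-SVP in the gas phase; how far a bond has come is measured by the share made of its change in Wiberg bond order from end to end of the path. The step has a barrier of 35.3 kcal/mol and a reaction energy of +8.7 kcal/mol. The saddle point has H8-C3 at 1.53 Å (bond order 0.34), H9-N5 at 1.09 Å (bond order 0.68), H8-C8 at 1.29 Å (bond order 0.57) and O9-H9 at 1.47 Å (bond order 0.21). The 38 steps of its class, computed alike, have a median of 52% for how far the four forming and breaking bonds have come at the saddle point, and eight of ten lie between 49% and 56%; here it is 56% on the mean: this step lies at the upper edge of that span, within a point of its end. Of these steps the half with a reaction energy of +2.2 kcal/mol or under has its saddle points at a median of 50%, the other half at 53%: in this class the bonds have come less far at the saddle points of the less uphill steps; this step is of the more uphill half. Beside two other classes computed alike, from the most downhill on, each with its median reaction energy and the median of how far the bonds have come at its saddle points: a 1,3-dipolar cycloaddition of a nitrile ylide to an alkene, 168 steps: -61.8 kcal/mol, 23%; a hetero-Diels-Alder reaction of a diene with a heterodienophile, 616 steps: -15.4 kcal/mol, 43%; this step's class, 38 steps: +2.2 kcal/mol, 52%. On a next step of this step's class allow for 4 points to either side of the class's median: eight of ten or more of its steps lie within that; less far the less uphill that next step is. At the more reliable ωB97M-V/def2-TZVP the median reaction energy for the 1,3-dipolar cycloaddition of a nitrile ylide to an alkene would be about -70 kcal/mol in place of -61.8 kcal/mol.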